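The ring of atoms in which the bonds change holds six members at the saddle point of this step, and its shape there is exo: `C[C:3](=[CH2:7])[CH:6]=[O:8].C1[CH:5]=[CH:9]1>>C[C:3]1=[CH:6][O:8][C@H:9]2C[C@H:5]2[CH2:7]1`.

As drawn, from left to right, this step is a hetero-Diels-Alder reaction of a heterodiene with an alkene.

What does each partner bring to that ring? The heterodiene `[CH2:7]=[C:3](C)[CH:6]=[O:8]` brings the chain C7, C3, C6, O8. C7 is a methylene end, joined by a double bond to C3, and C6 is an aldehyde carbon, joined by a double bond to O8. The alkene `[CH:9]1=[CH:5]C1` brings C5 and C9. These two share a double bond inside a three-membered ring, and an unlabelled methylene carbon closes that ring.

Which bonds are new? Two bonds form, and each joins one partner to the other. C7-C5 forms between the methylene end and one alkene carbon. O8-C9 forms between the aldehyde oxygen and the other alkene carbon.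

What becomes of the double bonds? C7-C3 drops to a single bond. C6-O8 drops to a single bond as well, and so does C5-C9. C3-C6, a single bond in the heterodiene, rises to a double bond. Nothing breaks outright: every atom of the two partners stays attached to its old neighbours.

Which groups sit at the reacting atoms? C3 carries a methyl group and no hydrogen. C6 carries one hydrogen, and C7 carries two. C5 and C9 each carry one hydrogen, and each is bonded to the unlabelled methylene carbon of the small ring.

What does the product look like? It has a six-membered ring that contains one oxygen, running from C3 through C6, O8, C9 and C5 to C7 and back to C3. The double bond of that ring lies between C3 and C6, and the methyl group remains on C3. The three-membered ring survives and shares the C5-C9 edge with the new ring. C5 and C9 are drawn as stereocentres, each with its hydrogen.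

Energies are electronic, at B3LYP-D3(BJ)/def2-SVP in the gas phase, counted from the complex of the two partners; how far a bond has come means the share made of its change in Wiberg bond order between the path's two ends. The step has a barrier of 13.8 kcal/mol and a reaction energy of -53.5 kcal/mol. At the saddle point C7-C5 measures 2.15 Å (bond order 0.35) and O8-C9 measures 2.26 Å (bond order 0.21).

28%: so far, on the mean, the two forming bonds have come at the saddle point; over 165 steps of the class, computed alike, the median is 35%, and the middle eight tenths run from 28% to 42%: this step lies at the lower edge of that span, within a point of its end. Halved at the median of their reaction energies, -29.0 kcal/mol, these steps show a median of 30% at the saddle points of the more downhill half and of 39% in the other half: in this class the bonds have come less far at the saddle points of the more downhill steps; this step is of the more downhill half. From class to class: of the 87 classes computed alike, the third whose median reaction energies are the most downhill (-107.9 kcal/mol to -31.5 kcal/mol) has its classes' saddle points at a median of 27%, the middle third 39%, the third at the uphill end (-9.5 kcal/mol to +39.7 kcal/mol) 51%; this step's class, at -29.0 kcal/mol, is of the middle third; for related steps textbooks know this direction, the more downhill the earlier the saddle point, as the Hammond postulate.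

Over the steps of this step's class the bond in C7-C5's place is the further along at the saddle point in 63 of every 100, the one in O8-C9's place in 0; in 37 the two are level or no call can be made; for this step no call can be made. Eight of ten or more of the steps of this step's class keep within 7 points of its median; allow for as much on a next step of the class; less far the more downhill that next step is.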